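The forecaster pictured one thing on seeing the two structures: a three-atom unit closing onto a carbon-carbon double bond in a single event. I start from the same drawings. To fix the names, partner A is `[O-:3][N+:5]#[C:1]Br`, which bears C1, O3 and N5, and partner B is `[CH2:7]=[CH:2]COC(=O)C=C`, which bears C2 and C7. The whole change reads `Br[C:1]#[N+:5][O-:3].C=CC(=O)OC[CH:2]=[CH2:7]>>C=CC(=O)OC[C@H:2]1[O:3][N:5]=[C:1](Br)[CH2:7]1`.

I go through the bonds as drawn. C1-C7 forms. O3-C2 forms. C1-N5 is drawn triple and drops to a double bond. C7-C2 is drawn double and drops to a single bond. The product `C=CC(=O)OC[C@@H:2]1[CH2:7][C:1](Br)=[N:5][O:3]1` holds a ring of five atoms. The bromine stays on C1. The acrylate end of partner B is untouched on both sides of the arrow.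

Now the reasoning from the structures alone. The forecaster reasoned that no bond has to break outright, so the cost should lie in bending both molecules and in making one body out of two. It thought the ester would matter little to the reacting alkene, since a methylene group separates them. The forecaster judged that the bromine would do little to change the intrinsic barrier. The electronic part of the barrier was expected to be small, but the forecaster assumed that the free-energy correction for joining two molecules would add a large share on top. That was how the forecaster arrived at its barrier.

On the geometry, the forecaster argued that C1 should be the more reactive end of the three-atom unit and C7 the most open carbon of the alkene. The carbon-carbon contact was therefore expected to be the tighter of the two, and the carbon-oxygen contact was expected to be the longer one. The forecaster reasoned that the reaction should release much energy and that both new bonds would still be long at the saddle point, so it expected an early transition state.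

I turn to the computed structure. The reacting atoms form a ring of five atoms at the saddle point, and the path has a single stage. I take the carbon-carbon contact. The optimised saddle point has C1-C7 measuring 2.22 Å at the transition state. The forecast of 2.20 Å for C1-C7 was 0.02 Å too short, which counts as a hit. At the far end I find C1-C7 measuring 1.50 Å at the product end of the path.

Next the oxygen end. Here the geometry shows O3-C2 measuring 2.42 Å at the transition state. For this distance, the forecast of 2.40 Å for O3-C2 was 0.02 Å too short, which counts as a hit. The finished ring has O3-C2 measuring 1.46 Å at the product end of the path.

How much bonding is there at these distances? A convention comes in here: by bond order is meant the Wiberg bond order in the IAO basis, by charge the IAO charge, at B3LYP-D3(BJ)/def2-SVP. By that count, C1-C7 has covered 28% of the way to its product bond order at the transition state, and O3-C2 has covered 21% of the way to its product bond order. Across both, the two forming bonds have made 24% of their change in bond order on average. The old bonds answer with C1-N5 with a bond order of 2.07, C7-C2 with a bond order of 1.68 and O3-N5 with a bond order of 1.42. As to where the saddle point lies on the way, the blind forecast that the transition state would be early holds: this is an early transition state.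

Does charge move between the molecules? I note that partner A has taken up 0.06 e of charge at the transition state, and that partner B has given up 0.06 e of charge at the transition state.

Only the energies are left. I need a convention again: what follows is free energy (harmonic, 1 atm) at ωB97M-V/def2-TZVP on geometries from B3LYP-D3(BJ)/def2-SVP in the gas phase wherever nothing else is named, with each barrier counted from the separated molecules. Across the whole step the calculation finds a reaction energy in free energy (harmonic, 1 atm) between the separate, relaxed molecules of the two sides at ωB97M-V/def2-TZVP//B3LYP-D3(BJ)/def2-SVP in the gas phase that comes to -42.7 kcal/mol. The climb to the saddle point is a barrier in free energy (harmonic, 1 atm) above the separated molecules at ωB97M-V/def2-TZVP//B3LYP-D3(BJ)/def2-SVP in the gas phase that comes to 22.1 kcal/mol. On the height, the blind forecast of 25.0 kcal/mol for the barrier in free energy (harmonic, 1 atm) above the separated molecules at ωB97M-V/def2-TZVP//B3LYP-D3(BJ)/def2-SVP in the gas phase was 2.9 kcal/mol too high.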